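`C/[N:6]=[N+:9](\C)[N-:5]C(=O)C(F)(F)F.C1CC1[CH:8]=[CH2:2]>>C[N:6]1[N:9](C)[N:5](C(=O)C(F)(F)F)[C@@H:8](C2CC2)[CH2:2]1`

`C/[N:6]=[N+:9](\C)[N-:5]C(=O)C(F)(F)F.CC(=O)O[CH:8]=[CH2:2]>>CC(=O)O[C@H:8]1[N:5](C(=O)C(F)(F)F)[N:9](C)[N:6](C)[CH2:2]1`

Taken from left to right as drawn, the one reaction is a 1,3-dipolar cycloaddition of an azimine to an alkene and so is the other.

Both the cyclopropyl member and the acetoxy member have the same azimine on the left-hand side: a chain of three nitrogen atoms, N6, N9 and N5, with a methyl group on N6, a methyl group on N9 and a trifluoroacetyl group on N5. It is drawn with a double bond N6-N9, a positive formal charge on N9 and a negative formal charge on N5. The left-hand side of each member also holds an alkene with the double bond C2-C8, in which C2 is a terminal methylene carbon and C8 carries one hydrogen and one other group. The right-hand side of each member is one molecule with a five-membered ring of three nitrogen atoms and two carbon atoms. The ring holds N6, N9, N5, C8 and C2 in that order. In both members the new bonds are N6-C2 and N5-C8, two bonds that the left-hand side lacks. N6-N9 drops to a single bond, C2-C8 drops to a single bond, and the formal charges on N9 and N5 are gone. The one group that is changed is the group on C8: the cyclopropyl member has a cyclopropyl ring there, joined by one of its ring carbons, and the acetoxy member has an acetoxy group, joined by its single-bonded oxygen. On each side of each reaction that group sits directly on C8, an atom whose bonds change.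

The four numbers rest on the structures optimised at B3LYP-D3(BJ)/def2-SVP, on which the harmonic frequencies are computed at the same level; right-hand side less left-hand side, taken between the separate, relaxed molecules of the two sides: that is either member's reaction energy; only the kind of energy changes; level and medium stay B3LYP-D3(BJ)/def2-SVP and the gas phase; lower means more negative or less positive, and a lower member is named only where the two differ by more than 1.0 kcal/mol; free energy is meant at 298.15 K, with each molecule as an ideal gas at 1 atm; both reactions join two molecules into one; the entropy lost with the free motion of two molecules enters only the free energy, with a plus sign. The reaction energies in electronic energy are -47.2 kcal/mol (the cyclopropyl member) and -50.0 kcal/mol (the acetoxy member), so that the acetoxy member lies 2.8 kcal/mol lower. For the reaction energy in free energy the calculation returns -27.3 kcal/mol for the cyclopropyl member and -30.4 kcal/mol for the acetoxy member: a difference of 3.1 kcal/mol, and the acetoxy member lies lower. The acetoxy member's reaction energy less the cyclopropyl member's equals the energy of an exchange on paper, in which the acetoxy member's reaction runs forwards and the cyclopropyl member's backwards. Between electronic energy and free energy the shifts in reaction energy are +19.9 kcal/mol for the cyclopropyl member, +19.6 kcal/mol for the acetoxy member; with its sign, the difference is -2.8 kcal/mol before and -3.1 kcal/mol after the change, 0.3 kcal/mol apart. From 214 reactions of this class 289 pairs were formed and counted: the median sizes are 19.2 kcal/mol for the shift of a reaction energy and 0.6 kcal/mol for the change of a difference; in eight pairs out of ten the change stays at 1.0 kcal/mol or less; 224 pairs can be ranked in electronic energy, and in free energy the ranking is unchanged in 208, reversed in none and lost, as too close, in 16; that count includes this pair. If the pair is a new one of this class, take the difference in free energy to be its value in electronic energy: within 1.0 kcal/mol of that value eight times out of ten; of the 224 ranked pairs the ranking survives in 208; one reaction energy alone shifts by 19.2 kcal/mol in the median, at least double the 0.6 kcal/mol of a difference; what is measured is the change of the kind of energy, not the error of the harmonic treatment. This pair's own difference changes by 0.3 kcal/mol between the two settings, within the rule's 1.0 kcal/mol; and the acetoxy member keeps the lower reaction energy from electronic energy to free energy.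

How often such an estimate holds was counted on some computed cases of the class; for further cases it may hold less often.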